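`C[C:6]([CH:8]=[CH2:7])=[CH2:3].Fc1cccc(C[CH:1]=[O:4])c1`

What happens to the barrier of this ring closure when the methyl group on C6 of the diene gives way to a fluorine atom?

Begin with the drawing of the methyl member, `C[C:6]([CH:8]=[CH2:7])=[CH2:3].Fc1cccc(C[CH:1]=[O:4])c1>>C[C:6]1=[CH:8][CH2:7][C@H:1](Cc2cccc(F)c2)[O:4][CH2:3]1`. The methyl group sits on C6 of the diene `[CH2:7]=[CH:8][C:6](=[CH2:3])C`, and in the fluoro member the diene `[CH2:7]=[CH:8][C:6](=[CH2:3])F` carries a fluorine atom on that same carbon. Both members share the aldehyde `[O:4]=[CH:1]Cc1cccc(F)c1`. Now find the reacting atoms. C7-C1 forms between one end of the diene and the carbonyl carbon, and C3-O4 forms between the other end and the carbonyl oxygen. C6 stands in neither new bond, yet it is bonded directly to C3, and C8 lies between it and C7. So the change sits next to a reacting end of the diene. Along the chain, C8-C6 rises to a double bond, C7-C8 drops to a single bond, and C6-C3 drops to a single bond. In the aldehyde, C1-O4 drops to a single bond.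

What should the change of group do? The forecaster reasoned that a methyl group would be a mild electron donor and would make the diene a better partner for the carbonyl. It thought that fluorine would pull electrons away through the sigma framework. The forecaster assumed that the weak donation from the fluorine lone pairs would be largely offset by that pull. It concluded that the fluoro diene would be a poorer electron source than the methyl diene. The forecaster expected the methyl member to have the lower barrier, and it guessed a size for the gap as well.

For the energies, the level is ωB97M-V/def2-TZVP//B3LYP-D3(BJ)/def2-SVP in the gas phase, the energies are given in electronic energy and a barrier is counted from the separated molecules, unless something else is named. The members are compared by their exo transition states, and the endo ones are left out. On the direction, the blind forecast that the methyl member would have the lower barrier holds: the barrier in electronic energy above the separated molecules at ωB97M-V/def2-TZVP//B3LYP-D3(BJ)/def2-SVP in the gas phase for the fluoro member, 28.2 kcal/mol, is higher than that for the methyl member, 26.3 kcal/mol. In the calculation, the barrier in electronic energy above the separated molecules at ωB97M-V/def2-TZVP//B3LYP-D3(BJ)/def2-SVP in the gas phase of the fluoro member lies 1.9 kcal/mol above that of the methyl member. The blind forecast of 2.0 kcal/mol for the gap by which the methyl member would lie below the other, both barriers taken in electronic energy above the separated molecules at ωB97M-V/def2-TZVP//B3LYP-D3(BJ)/def2-SVP in the gas phase, came out 0.1 kcal/mol too large, which counts as a hit.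

Now go to the transition state of each member, where the reacting atoms form a ring of six atoms. The group stands on the neighbour of C3. The bond to ask about is C3-O4, and then C7-C1. The bond orders are of Wiberg's kind, in the IAO basis, at B3LYP-D3(BJ)/def2-SVP. Bond by bond, the two members are about the same in the C7-C1 distance, the C3-O4 distance, the mean share of their change in bond order that the two forming bonds have made and the synchronicity, all at the transition state. For the position along the path, the transition state is central in both members.

The step closes on the ring products, `CC1=CC[C@H](Cc2cccc(F)c2)OC1` for the methyl member and `FC1=CC[C@@H](Cc2cccc(F)c2)OC1` for the fluoro member. As to where the step ends, the reaction energy in electronic energy between the separate, relaxed molecules of the two sides at ωB97M-V/def2-TZVP//B3LYP-D3(BJ)/def2-SVP in the gas phase for the fluoro member, -27.0 kcal/mol, is higher than that for the methyl member, -28.9 kcal/mol. With the method that supplied the geometries, the barrier in electronic energy above the separated molecules at B3LYP-D3(BJ)/def2-SVP in the gas phase for the fluoro member, 21.7 kcal/mol, is higher than that for the methyl member, 19.5 kcal/mol.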